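`C/C(OC(C)C)=[C:3]1/[CH2:4][C:2](=O)[O:8]1`

The bonds at stake are C4-C3, C2-O8, C4-C2 and O8-C3, all four of them in the ring of the reactant: `C/C(OC(C)C)=[C:3]1/[CH2:4][C:2](=O)[O:8]1>>CC(OC(C)C)=[C:3]=[O:8].O=[C:2]=[CH2:4]`. The step drawn here, read from left to right, is a [2+2] cycloreversion of a 4-alkylidene beta-lactone to two ketenes.

What is the reactant? It is a beta-lactone, a four-membered ring of C3, C4, C2 and O8. Going round it, O8 links C3 to the carbonyl carbon C2, and C4 links C2 back to C3.

What stands on each ring atom? C2 carries the carbonyl oxygen outside the ring. C4 is a methylene group with its two hydrogens. O8 has its two ring bonds and nothing else. C3 has no hydrogen: it carries a double bond out of the ring to a carbon with a methyl group and an isopropoxy group, and that outer carbon is the alkylidene part of the name.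

Which bonds are lost? Two bonds break, C4-C3 and C2-O8. These two share no atom, so the ring opens at two places and two fragments separate. C2 keeps its carbonyl oxygen, and C3 keeps its outer double bond.

What becomes of the other two ring bonds? C4-C2 rises to a double bond, and O8-C3 rises to a double bond. No bond joins two atoms that were unbonded in the reactant.

What is new in the products? The ring is gone, and each fragment is a ketene. In `CC(OC(C)C)=[C:3]=[O:8]`, C3 now bears two double bonds, one to O8 and one to the carbon with the methyl and isopropoxy groups. In `O=[C:2]=[CH2:4]`, C2 bears two double bonds, one to its carbonyl oxygen and one to C4, and C4 is a methylene end.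

Both barriers count from the reactant at its lowest located minimum, at B3LYP-D3(BJ)/def2-SVP, with geometries and harmonic frequencies of that level, as an ideal gas at 298.15 K and 1 atm; in this class one molecule passes through the saddle point. A Gibbs free energy of activation adds to the electronic barrier the changes in zero-point energy, thermal enthalpy and, times minus the temperature, entropy. In electronic energy 48.0 kcal/mol, in free energy 45.0 kcal/mol: this reaction's correction comes to -3.0 kcal/mol. The entropy term alone comes to -0.5 kcal/mol: a single molecule keeps its translation and nearly all its rotation on the way to the saddle point. Over 55 counted reactions of the class: a median of -3.2 kcal/mol, -3.7 kcal/mol to -2.8 kcal/mol for four in five; here it lies inside that range. A margin of 0.5 kcal/mol around the electronic barrier less 3.2 kcal/mol took in at least four in five of these reactions: keep it for a further reaction. 48.0 kcal/mol less 3.2 kcal/mol leaves 44.8 kcal/mol; computed: 45.0 kcal/mol; the gap, 0.2 kcal/mol, lies inside the margin.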